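`C[C:6](C)([C:3](=[O:8])[O-:5])[C:9](C(F)(F)F)=[O:7]`

Both reactions share one core, and I start there. C6 carries two methyl groups, the carboxylate carbon C3 with O5 and O8 on it, and the carbonyl carbon C9 with O7 on it. I write the reaction out with its labels: `C[C:6](C)([C:3](=[O:8])[O-:5])[C:9](C(F)(F)F)=[O:7]>>C[C:6](C)=[C:9](C(F)(F)F)[O-:7].[C:3](=[O:8])=[O:5]`. C3-C6 breaks and carbon dioxide leaves, `[O:8]=[C:3]=[O:5]`. O5-C3 rises to a double bond. C6-C9 rises to a double bond. C9-O7 drops to a single bond. The formal negative charge moves from O5 to O7. All of this is common to both reactions.

Now the one change. One member has a trifluoromethyl group on C9. The other has a 4-nitrophenyl group on C9: `C[C:6](C)([C:3](=[O:8])[O-:5])[C:9](=[O:7])c1ccc([N+](=O)[O-])cc1`. As drawn, C9 stays joined to C6, to O7 and to the group. It neither gains nor loses a neighbour. It stands directly next to C6, the atom that loses C3.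

I have three questions. How high is each barrier? What happens at C3 and C6 at the transition state? Where does each step end?

I fix the terms for energies: unless something else is named, an energy here is an electronic energy at ωB97M-V/def2-TZVP on geometries from B3LYP-D3(BJ)/ma-def2-SVP (with p functions on hydrogen) in a conductor-like polarizable continuum model of water and a barrier is counted from the reactant at its lowest located minimum; the geometries were optimised in that medium too. Barrier comes first. In the calculation, going from the trifluoromethyl member to the 4-nitrophenyl member raises the barrier in electronic energy above the reactant at its lowest located minimum at ωB97M-V/def2-TZVP//B3LYP-D3(BJ)/ma-def2-SVP (with p functions on hydrogen) in a conductor-like polarizable continuum model of water by 4.7 kcal/mol, from 19.2 kcal/mol to 23.9 kcal/mol.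

Now I turn to the two transition states. I fix the terms for bonds and charges too: bond orders are Wiberg bond orders in the IAO basis and charges are IAO charges, at B3LYP-D3(BJ)/ma-def2-SVP (with p functions on hydrogen). Where does each saddle point stand on its path? The calculation places them clearly: the transition state is late in both members. I take the two ends of C3-C6 next. The optimised structures show that the two members are about the same in the charge on C3 and the charge on C6, all at the transition state.

Then I go to the end of the step, with the anion and carbon dioxide apart. Here the computed result is that the reaction energy in electronic energy between the separate, relaxed molecules of the two sides at ωB97M-V/def2-TZVP//B3LYP-D3(BJ)/ma-def2-SVP (with p functions on hydrogen) in a conductor-like polarizable continuum model of water for the trifluoromethyl member, 18.4 kcal/mol, is lower than that for the 4-nitrophenyl member, 25.6 kcal/mol.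

The geometries come with barriers of their own, and there the barrier in electronic energy above the reactant at its lowest located minimum at B3LYP-D3(BJ)/ma-def2-SVP (with p functions on hydrogen) in a conductor-like polarizable continuum model of water for the trifluoromethyl member, 15.5 kcal/mol, is lower than that for the 4-nitrophenyl member, 20.6 kcal/mol.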